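For the step `Cl[C:2]1=[C:8](c2ccncc2)[O:6][C:9](=[O:4])[C:1]1=[O:5]>>[O+:4]#[C-:9].Cl[C:2]([C:8](c1ccncc1)=[O:6])=[C:1]=[O:5]`, how high is the barrier, how long are the two breaking bonds at the transition state, and where on the path does that transition state stand?

The forecaster pictured C9 leaving with its oxygen and the atoms left behind relaxing into the open product, and it reasoned that this relaxation would be the driving force. As drawn, from left to right, this step is a loss of carbon monoxide from a furan-2,3-dione to an alpha-oxoketene.

The reactant is a five-membered ring with two carbonyl groups side by side, a chlorine on one ring carbon and a pyridyl ring on the next. C9 carries O4 and is bonded to O6 and C1, and C1 carries O5. The chlorine stands on C2 and the pyridyl ring on C8. Breaking O6-C9 and C9-C1 frees C9 with O4 as carbon monoxide.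

The forecaster reasoned that C9-C1 would be intrinsically weak because it joined two electron-poor carbonyl carbons. It reasoned that O6-C9 would still run ahead because stretching that bond would at once give a conjugated aryl ketone. The forecaster expected O6-C9 to be the longer of the two at the transition state. It expected C9 to stay clearly attached to the frame there. The forecaster argued that two bonds would have to be loosened before the ketene and carbon monoxide gained their full stabilisation. It judged the barrier from the thermal loss of carbon monoxide in diones of this kind. It concluded that the transition state should be central, with both bonds stretched.

Now the calculation, bond by bond. The drawn ring carries O6-C9 at 1.38 Å at the reactant end of the path. The optimised structure then has O6-C9 at 2.17 Å at the transition state. The forecast of 2.05 Å for O6-C9 is 0.12 Å shorter than the calculated value and counts as a hit. The other breaking bond runs from C9-C1 at 1.55 Å at the reactant end of the path to C9-C1 at 2.14 Å at the transition state. The forecast of 1.85 Å for C9-C1 is 0.29 Å shorter than the calculated value.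

What motion carries C9 away? The optimised saddle structure has a single imaginary frequency of 186i cm-1. Of the stretching of the two breaking bonds in the imaginary mode, C9-C1 makes up 66%.

How far have the two bonds come? For what follows, charges are IAO charges and bond orders are Wiberg bond orders in the IAO basis, at B3LYP-D3(BJ)/def2-SVP. The structure shows O6-C9 with a bond order of 0.19 at the transition state and C9-C1 with a bond order of 0.31. O6-C9 stands at 82% of its change in bond order, and C9-C1 stands at 65% of its change in bond order. The two breaking bonds have made 73% of their change in bond order on average. Where, then, does the transition state stand on the path? The blind forecast that the transition state would be central does not hold: the transition state is late.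

The order of events comes next. Along the path the bonds change in one stage, and along the path O6-C9 changes before C9-C1. The calculation assigns the path a synchronicity of 0.89 at the transition state.

The rest of the frame changes as well. In the drawn product O6-C8 rises to a double bond, C1-C2 rises to a double bond and C2-C8 drops to a single bond, while C9-O4 rises to a triple bond in the carbon monoxide. The same structure has O6-C8 with a bond order of 1.62 at the transition state, C1-C2 with a bond order of 1.42 and C2-C8 with a bond order of 1.15. The two oxygen ends carry C9-O4 with a bond order of 2.43 and C1-O5 with a bond order of 1.99.

That leaves the height of the climb. Unless something else is named, barriers are counted from the minimum at the reactant end of the path and given in electronic energy, in the gas phase, at M06-2X/def2-TZVP//B3LYP-D3(BJ)/def2-SVP. The energy balance of the step is a reaction energy of 19.0 kcal/mol between the minima at the two ends of the path, in electronic energy at M06-2X/def2-TZVP//B3LYP-D3(BJ)/def2-SVP in the gas phase. For the climb itself the calculation gives a barrier of 33.8 kcal/mol above the minimum at the reactant end of the path, in electronic energy at M06-2X/def2-TZVP//B3LYP-D3(BJ)/def2-SVP in the gas phase. The blind forecast of 31.0 kcal/mol for the barrier in electronic energy above the minimum at the reactant end of the path at M06-2X/def2-TZVP//B3LYP-D3(BJ)/def2-SVP in the gas phase lies 2.8 kcal/mol under the calculated value.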